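`Brc1ccc([C:2]#[N+:6][CH2-:3])cc1.CC[C:7](C(F)(F)F)=[O:9]`

One swap: the group on C2 goes from 4-bromophenyl to difluoromethyl, and nothing else in the pair differs. The two partners that carry it are `Brc1ccc([C:2]#[N+:6][CH2-:3])cc1` and `FC(F)[C:2]#[N+:6][CH2-:3]`, and both meet the same ketone, `CC[C:7](C(F)(F)F)=[O:9]`. Whole reaction for the 4-bromophenyl member, as drawn: `Brc1ccc([C:2]#[N+:6][CH2-:3])cc1.CC[C:7](C(F)(F)F)=[O:9]>>CC[C@@:7]1(C(F)(F)F)[C:2](c2ccc(Br)cc2)=[N:6][CH2:3][O:9]1`. The difluoromethyl member is drawn the same way, with its own group on C2.

Reading the drawing: C2 is the carbon at the triple bond to N6, N6 has a formal positive charge, and C3 is a methylene end with a formal negative charge. C7 is the carbonyl carbon, with an ethyl and a trifluoromethyl group on it, and O9 is double-bonded to C7. The new bonds are C2-C7 and C3-O9, C2-N6 drops to a double bond, and C7-O9 drops to a single bond. The ring that closes holds five atoms: C2, N6, C3, O9 and C7.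

The swapped group sits directly on C2, an atom that gains a bond. In the 4-bromophenyl member C2 carries a benzene ring with bromine in the para position. In the difluoromethyl member it carries a carbon with two fluorines and one hydrogen. C3 is two bonds away from C2. What does the swap do to the barrier? Does the bond at C2 look different at the transition state, and what about the bond at C3? Where does each reaction end?

Ground rule for the energies in these notes: unless something else is named, an energy here is an electronic energy at ωB97M-V/def2-TZVP on geometries from B3LYP-D3(BJ)/def2-SVP in the gas phase and a barrier is counted from the complex of the two partners. On the barrier, from the 4-bromophenyl member to the difluoromethyl member the barrier in electronic energy above the complex of the two partners at ωB97M-V/def2-TZVP//B3LYP-D3(BJ)/def2-SVP in the gas phase goes up by 1.2 kcal/mol, from 2.0 kcal/mol to 3.2 kcal/mol.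

Now each transition state, one bond at a time. For the bond descriptions below, the charges are IAO charges and the bond orders are of Wiberg's kind, in the IAO basis, at B3LYP-D3(BJ)/def2-SVP. The swapped group stands on C2. The bond to ask about now is C2-C7. C2-C7 at the transition state of the difluoromethyl member, 2.13 Å, is shorter than that bond at the transition state of the 4-bromophenyl member, 2.17 Å. Then comes the new bond at the methylene end. C3-O9 at the transition state of the 4-bromophenyl member, 2.37 Å, is shorter than that bond at the transition state of the difluoromethyl member, 2.42 Å.

Which of the two new bonds has come further in each member? At the transition state of the 4-bromophenyl member, C2-C7 is further along than C3-O9, and C2-C7 is further along than C3-O9 at the transition state of the difluoromethyl member. Where on the path do these saddle points stand? The transition state is early in both members. And the four atoms of the new bonds? The two members are about the same in the charge on C2, the charge on C3, the charge on C7 and the charge on O9, all at the transition state.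

The step ends at `CC[C@]1(C(F)(F)F)OCN=C1c1ccc(Br)cc1` for one partner and `CC[C@@]1(C(F)(F)F)OCN=C1C(F)F` for the other. The reaction energy in electronic energy between the minima at the two ends of the path at ωB97M-V/def2-TZVP//B3LYP-D3(BJ)/def2-SVP in the gas phase for the 4-bromophenyl member, -56.9 kcal/mol, and that for the difluoromethyl member, -56.6 kcal/mol, are about the same.

One item left: the barriers at the level used for the geometries. The calculation has a barrier of 1.8 kcal/mol in electronic energy above the complex of the two partners at B3LYP-D3(BJ)/def2-SVP in the gas phase for the 4-bromophenyl member. Beside it stands a barrier of 2.3 kcal/mol in electronic energy above the complex of the two partners at B3LYP-D3(BJ)/def2-SVP in the gas phase for the difluoromethyl member.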